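Reading the groups at the reacting atoms off the drawing, `C[C:7](=O)[O:6]/[CH:8]=[N:3]/C1CCC1>>C[C:7](=O)[N:3](C1CCC1)[CH:8]=[O:6]`, there is an acetyl group with C7 as its carbonyl carbon, a cyclobutyl group on N3, and C8, which carries one hydrogen and stands between O6 and N3.

The step drawn here, read from left to right, is a Mumm rearrangement.

The left-hand molecule, `C[C:7](=O)[O:6]/[CH:8]=[N:3]/C1CCC1`, has C7 bound to O6, a single bond from O6 to C8 and a double bond from C8 to N3. N3 has two neighbours here and no hydrogen. The right-hand molecule, `C[C:7](=O)[N:3]([CH:8]=[O:6])C1CCC1`, is an imide: N3 is the one nitrogen, and it bears two carbonyl groups, the acetyl group and a formyl group whose carbon is C8 and whose oxygen is O6.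

N3-C7 is the new bond, and O6-C7 breaks. The old partner and the new partner of C7 are both bonded to C8, so they stand one carbon apart in the drawing. C8-O6 rises to a double bond, and C8-N3 drops to a single bond, in the same step. N3 has three neighbours on the right-hand side, and O6 has one, C8.

The two reaction energies told here are taken between the reactant and the product, each at its lowest located minimum, as the product side's energy less the reactant side's; a single level serves throughout, B3LYP-D3(BJ)/def2-SVP in the gas phase, for geometries and harmonic frequencies too; the class is one in which one molecule becomes another; 298.15 K, every species an ideal gas at 1 atm. This step's reaction energy: -16.6 kcal/mol in electronic energy, -14.2 kcal/mol in free energy; the correction is +2.4 kcal/mol. By itself the entropy term is +1.6 kcal/mol: no molecule is gained or lost, so little free motion is traded for vibration or back; zero-point energy and thermal enthalpy make up the other +0.8 kcal/mol of the correction. Over all 14,077 computed steps in which one molecule becomes another, whatever their class, none larger than 26 non-hydrogen atoms, 0.0 kcal/mol is the median correction, and from -1.7 kcal/mol to +2.8 kcal/mol lie four in five; where no class is known, nothing is added to the electronic reaction energy; keep a margin of 2.8 kcal/mol. In this class by itself 147 steps are counted: a median correction of +1.7 kcal/mol, with four in five from +1.0 kcal/mol to +2.3 kcal/mol; the step told here stands over that range. On a further step of the class the estimate of the reaction energy in free energy is its electronic reaction energy plus 1.7 kcal/mol, give or take 0.7 kcal/mol, as far as that range reaches from the median; the two margins come from how far the corrections scatter; the error of the level itself is in neither. Here the rule by the count of molecules leaves -16.6 kcal/mol as it stands, and the calculation gives -14.2 kcal/mol: a gap of 2.4 kcal/mol, inside that rule's margin of 2.8 kcal/mol. By the class's median, -16.6 kcal/mol plus 1.7 kcal/mol, the estimate for this step is -14.9 kcal/mol: a gap of 0.7 kcal/mol to the computed -14.2 kcal/mol, inside the class's margin of 0.7 kcal/mol; the nearer estimate is the class's; since the class's margin is the longer side of the class's range, a step beyond the end nearer the median can still lie inside that margin.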